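Which bonds have to be made and broken in `Fc1cc(F)cc(/[CH:6]=[CH:8]/[CH2:7][O:3][C:5]#[N:1])c1>>Fc1cc(F)cc([C@@H:6]([N:1]=[C:5]=[O:3])[CH:8]=[CH2:7])c1`, and where does the barrier of this step stand among its class?

One bond has to be made, N1-C6, and one has to be broken, O3-C7. The step drawn here, read from left to right, is a [3,3]-sigmatropic rearrangement of an allylic cyanate or thiocyanate to an isocyanate or isothiocyanate.

Start with the reactant, which is an allylic cyanate. O3 is bonded on one side to C5 of the cyano group and on the other to the methylene carbon C7. C5 is joined by a triple bond to N1, and N1 bears nothing else. C7 carries two hydrogens and is bonded to C8, and C8 is joined to C6 by a double bond drawn trans. C8 and C6 carry one hydrogen each. C6 also carries the aryl group, a phenyl ring with a fluorine atom at each of its two meta positions. That ring and its fluorine atoms stand outside the reacting atoms.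

Now read along the chain N1, C5, O3, C7, C8, C6. At the saddle point these reacting atoms form a ring of six atoms. In the same step, C5-O3 rises to a double bond and N1-C5 drops to a double bond. C7-C8 rises to a double bond, and C8-C6 drops to a single bond.

The product is an isocyanate, with its nitrogen N1 now bonded to C6. C6 is a stereocentre, drawn with one configuration, and it now bears a vinyl group made of C8 and C7, with C7 as the methylene end.

On geometries from B3LYP-D3(BJ)/def2-SVP throughout: electronic energies in the gas phase, with barriers from the reactant at its lowest located minimum. The barrier of this step: 13.7 kcal/mol at B3LYP-D3(BJ)/def2-SVP; 11.2 kcal/mol at B3LYP-D3(BJ)/def2-TZVP; the move, -2.5 kcal/mol. The 165 steps of its class computed alike show -2.1 kcal/mol in the median for that change, eight of ten between -2.6 kcal/mol and -0.8 kcal/mol: this step lies inside that span. In eight of ten or more of these steps the class's median, added to the barrier at B3LYP-D3(BJ)/def2-SVP, gave the barrier at B3LYP-D3(BJ)/def2-TZVP to within 1.3 kcal/mol: on a next step of the class computed alike allow for that much. For this step too the sum came within the allowance: 11.6 kcal/mol, 0.4 kcal/mol from its barrier at B3LYP-D3(BJ)/def2-TZVP.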